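In `C[Si](C)(C)C[C:6]([CH:2]=[CH2:1])=[N+:4]=[N-:5]>>C[Si](C)(C)C[C:6]1=[CH:2][CH2:1][N:5]=[N:4]1` the one bond to be made is C1-N5, and no bond is broken outright. Three further bonds change order as drawn. C2-C6 rises to a double bond. C1-C2 drops to a single bond. C6-N4 drops to a single bond. N4-N5 is drawn as a double bond on both sides.

The reactant is a diazo compound: C6 is the diazo carbon, joined to N4, and N4 carries the terminal N5. N4 bears the formal positive charge and N5 the formal negative charge. C6 also carries two carbon substituents: a vinyl group, made up of C2 and C1, and a methylene that links it to a trimethylsilyl group. C1 is the terminal carbon of the vinyl group and bears two hydrogens, and C2 bears one.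

The chain N5, N4, C6, C2, C1 runs unbranched through five atoms, so a bond between its two ends closes a ring. The product is a five-membered ring of three carbons and two nitrogens, and no atom in it carries a formal charge. No hydrogen moves: C1 bears two hydrogens in the product as well, and C2 one. C6 has three neighbours on both sides: N4, C2 and the methylene. Its double bond is drawn to N4 in the reactant and to C2 in the product. N5 has N4 as its one neighbour in the reactant, and N4 and C1 in the product. The trimethylsilyl group stays outside the ring, attached through its methylene to C6, and no bond at silicon changes.

How high is the barrier to this ring closure? Energies are electronic, at B3LYP-D3(BJ)/def2-SVP; the barrier is counted from the minimum at the reactant end of the path; each number in a solvent rests on single points at the gas-phase geometries and is set against the gas phase; 0.5 kcal/mol or less counts as about the same. For the closure the calculation gives a barrier of 23.2 kcal/mol in the gas phase. For acetonitrile, the conductor-like model lowers the barrier by 0.6 kcal/mol; SMD lowers it by 1.0 kcal/mol. For toluene, the conductor-like model lowers the barrier by 0.3 kcal/mol; SMD lowers it by 0.6 kcal/mol: the first counts as about the same as in the gas phase. Between the two solvents in the conductor-like model the barrier differs by 0.3 kcal/mol, which counts as about the same. Charges are IAO charges. The labelled atoms are C1, C2, C6, N4 and N5, the five atoms of the chain as drawn, and the bonds that change at them are C1-N5, C2-C6, C1-C2, C6-N4 and N4-N5. The labelled atoms bear 0.24 e less charge, whatever its sign, at the transition state than at the reactant end of the path. In every 100 steps computed alike whose labelled atoms bear over 0.10 e less charge, signs aside, at the transition state, acetonitrile in the conductor-like model lowers the barrier in 31, raises it in 34 and leaves it about the same in 35: this step belongs to the 31 with the lower barrier; in SMD acetonitrile lowers this step's barrier.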